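I begin with the rings. In `C1N(C)CCN(c2[cH:1][c:8]([c:6](cc2)[NH:11][C:3](=O)c2ccc(o2)C#N)-[c:12]2[c:7]([CH3:2])ccc[cH:9]2)C1`, compound P, a benzene ring is tied by a single bond to a second benzene ring. The first ring also carries a methylpiperazine ring and an amide, and the carbonyl of that amide leads to a furan ring with a cyano group. In `c1([n:19]([c:16](-[c:15]2[c:21](ccc[cH:17]2)[NH:22]CC2=NCCN2)[cH:14]c1)[CH3:18])C`, compound Q, a pyrrole ring is tied by a single bond to a benzene ring. The pyrrole ring carries methyl groups. An amino nitrogen on the benzene ring leads through a methylene link to a dihydroimidazole ring.

Both energies and geometries come from a neural network potential, OrbMol v2. I find the axis in each drawing and trace the motion around it. In each the step is the passage of two joined aromatic rings through one plane. I want the neighbours first. Of the four atoms beside the axis of compound P, C6 bears a nitrogen substituent, C1 bears a hydrogen, C7 bears a methyl group and C9 bears a hydrogen. Next to the axis of compound Q, N19 bears a methyl group, C14 bears a hydrogen, C21 bears a nitrogen substituent and C17 bears a hydrogen.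

I read these lists side by side. Each axis has a methyl group, a nitrogen substituent and a pair of hydrogens around it. That much is alike. The difference lies in the rings. Compound P has benzene on both sides of its axis, and its methyl group hangs on a ring carbon. Compound Q has a pyrrole ring on one side, and its methyl group hangs on a ring nitrogen.

Now I walk each molecule through the plane. Going through the plane brings C7 of compound P past C1 and C9 past C6. Going through the plane brings C21 of compound Q past C14 and C17 past N19. In both, each edge sets a substituent against a hydrogen.

I turn to the energies. Gas-phase electronic energy is meant, counted from the starting minimum. I read off a saddle point 20.6 kcal/mol above the start for compound P and a 12.7 kcal/mol barrier for compound Q. One starting conformer of each molecule was followed.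

I take the first path in detail. At the top the twist about C12-C8 of compound P comes to 2°; it is about 75° at the outset and about 80° at the finish. The torsion C7-C12-C8-C6 of compound P is 177° at the top. I check the contacts next. Where C7 of compound P passes C1, H2···H1 closes to 1.89 Å at the top. On the edge where C9 of compound P faces C6, the closest contact at the top is H9···H11 at 1.99 Å. Now the frame. The angle C12-C8-C6 of compound P goes from 120° at the outset to 126° at the top and to 120° at the finish. Something else moves along. The group joined through C6-N11 of compound P turns as well. I compare the ends of this path. The end minus the start of compound P comes to 0.0 kcal/mol, and the two count as level.

I take the second path in the same order. At the top the twist about C15-C16 of compound Q comes to 3°; it is about 70° at the outset and about 75° at the finish. The torsion C21-C15-C16-N19 of compound Q is 177° at the top. At the top, where C21 of compound Q meets C14, H22···H14 is down to 1.79 Å. At the top, where C17 of compound Q meets N19, H17···H18 is down to 1.97 Å. I look at the axis bond and the frame. C15-C16 of compound Q reads 1.49 Å at the top, against 1.48 Å at the outset and 1.48 Å at the finish. At the outset the angle C15-C16-N19 of compound Q is 122°, at the top 125°, at the finish 122°. The end of compound Q lies at 0.5 kcal/mol against the start, which counts as level.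

I pause over the origin of these figures. The potential was trained to match ωB97M-V/def2-TZVPD. I set the paths side by side. How far apart do the barriers sit? From compound Q to compound P the barrier goes up by 7.9 kcal/mol. I look back at the drawings: furan and piperazine in compound P, dihydroimidazole in compound Q. These molecules differ in more than the groups beside the axis. I finish with the paths themselves. A single way over the top was found per molecule, and others may exist.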